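`N#Cc1cccc([C:9]([CH:4]=[CH2:6])=[N+:2]=[N-:5])c1`

C9, the diazo carbon, carries a vinyl group and a phenyl ring, and that ring has a cyano group meta to C9. The vinyl group consists of C4, which holds one hydrogen, and the methylene end C6, which carries two hydrogens and no other substituent. The diazo unit runs from C9 through N2, formally positive, to the terminal N5, formally negative, and N5 bears no substituent. The step as drawn is `N#Cc1cccc([C:9]([CH:4]=[CH2:6])=[N+:2]=[N-:5])c1>>N#Cc1cccc([C:9]2=[CH:4][CH2:6][N:5]=[N:2]2)c1`. The step drawn here, read from left to right, is a 1,5-electrocyclisation of a vinyldiazo compound to a 3H-pyrazole. The reactant `[CH2:6]=[CH:4][C:9](=[N+:2]=[N-:5])c1cccc(C#N)c1` is an open chain of five atoms, C6, C4, C9, N2 and N5, with the aryl group attached at C9. The product `N#Cc1cccc([C:9]2=[CH:4][CH2:6][N:5]=[N:2]2)c1` is a neutral compound. It contains a five-membered ring with two neighbouring nitrogens. The new bond is C6-N5, which joins the two ends of the chain. No connection between atoms is gone on the product side. C4-C9 rises to a double bond, and C6-C4 drops to a single bond. On the product side, C9 is joined to N2 by a single bond, N2 and N5 are joined by a double bond, and neither nitrogen carries a formal charge. Electronic energies in the gas phase are used throughout; each reaction energy is taken between the reactant and the product, each at its lowest located minimum; the geometries come from B3LYP-D3(BJ)/def2-SVP and stay the same at both levels. For this step the calculation gives a reaction energy of -11.8 kcal/mol at M06-2X/def2-TZVP and of -15.4 kcal/mol at ωB97M-V/def2-TZVP: the reaction energy shifts by -3.6 kcal/mol. Within the class, over 97 counted steps, the shift has its median at -3.8 kcal/mol; -4.5 kcal/mol to -3.5 kcal/mol holds eight of ten; this step, one of those counted, lies inside that span. As to a further step of the class, its reaction energy at M06-2X/def2-TZVP less 3.8 kcal/mol stands for the one at ωB97M-V/def2-TZVP, usually to within 0.7 kcal/mol (how far that span reaches from its median); the margin tells how well the one level can stand in for the other in this class, not how accurate either is. This step by the rule: -11.8 kcal/mol less 3.8 kcal/mol comes to -15.6 kcal/mol; the calculation at ωB97M-V/def2-TZVP has -15.4 kcal/mol; the two values lie 0.2 kcal/mol apart, inside the margin.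

How often such an estimate holds was counted on some computed cases of the class; for further cases it may hold less often.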